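Two bonds have to be made in `C1CC1[N+:2](=[CH2:1])[O-:4].FC(F)(F)[N:6]=[CH2:3]>>FC(F)(F)[N:6]1[O:4][N:2](C2CC2)[CH2:1][CH2:3]1`: C1-C3 and O4-N6. As drawn, from left to right, this step is a 1,3-dipolar cycloaddition of a nitrone to an imine. This way round is one of two ways in which these two partners could add; calculation alone does not settle which way such partners take in an experiment. On the left stands the nitrone. Its C1 is a methylene end, carrying two hydrogens and double-bonded to N2. N2 carries a formal positive charge, and it is bonded to O4, which carries a formal negative charge. The third group on N2 is the cyclopropyl group, a three-membered carbon ring joined to N2 through one of its carbons. Its partner is the imine. C3 is that molecule's methylene end, also with two hydrogens, and it is double-bonded to N6. The trifluoromethyl group is joined to N6 through its carbon, which bears three fluorines. No bond has to be broken outright: C1-N2 drops to a single bond, and C3-N6 drops to a single bond. On the right stands one molecule, a ring of five atoms with O4 between N2 and N6, and with the methylene carbons C1 and C3 bonded to each other, bridging N2 and N6 on the other side. Every bond in that ring is drawn single, and the product carries no formal charge. The geometries come from B3LYP-D3(BJ)/def2-SVP and stay the same at both levels; by reaction energy is meant the difference between the separate, relaxed molecules of the two sides; the energies are electronic, in the gas phase. This step's reaction energy is -0.4 kcal/mol at B3LYP-D3(BJ)/def2-SVP and -2.9 kcal/mol at ωB97M-V/def2-TZVP; the shift is -2.5 kcal/mol. Over 73 counted steps of this class, the median shift is -2.9 kcal/mol, with eight of ten between -5.4 kcal/mol and -1.5 kcal/mol; this step is not among those counted; it lies inside that span. With a further step of this class in hand, the reaction energy at ωB97M-V/def2-TZVP is estimated as the one at B3LYP-D3(BJ)/def2-SVP less 2.9 kcal/mol, give or take 2.5 kcal/mol, that span's farthest reach from its median; that margin is on the change of level alone. For this step the rule yields -0.4 kcal/mol less 2.9 kcal/mol, that is -3.3 kcal/mol, where ωB97M-V/def2-TZVP gives -2.9 kcal/mol, 0.4 kcal/mol away, inside the margin.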